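`C[C:4](=[CH2:5])[N-:2][N+:8]#[C:3]c1cccc(C#N)c1`

C3-C5, N2-C4, C3-N8 and C4-C5 are bonds to follow in `C[C:4](=[CH2:5])[N-:2][N+:8]#[C:3]c1cccc(C#N)c1>>C[C:4]1=[N:2][N:8]=[C:3](c2cccc(C#N)c2)[CH2:5]1`. C3-C5 forms. N2-C4 rises to a double bond and C4-C5 drops to a single bond, while C3-N8 is drawn triple on the left and double on the right. The product `CC1=NN=C(c2cccc(C#N)c2)C1` holds a ring of five atoms.

The step drawn here, read from left to right, is a 1,5-electrocyclisation of an N-vinyl nitrile imine.

C5 is a methylene end, C4 carries a methyl group, and C3 carries a phenyl ring with a cyano group at its meta position. The formal charges stand on N2, negative, and N8, positive. Several questions are open. How far apart are C3 and C5 at the saddle point, and how far has each bond changed there? Does charge move at either closing carbon? How high is the climb, and where does the step end?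

By bond order is meant the Wiberg bond order in the IAO basis, by charge the IAO charge, at B3LYP-D3(BJ)/def2-SVP. The optimised saddle point has C3-C5 at 2.42 Å at the transition state, and then comes C3-C5 at 1.50 Å at the product end of the path. The saddle point carries C3-C5 with a bond order of 0.32 at the transition state, and C3-C5 has covered 27% of the way to its product bond order. Along the chain the calculation has N2-C4 with a bond order of 1.29 and C4-C5 with a bond order of 1.54. Around N8 stand C3-N8 with a bond order of 1.98 and N2-N8 with a bond order of 1.38. Where does this point lie on the path? The saddle point is early. The path runs in one stage.

The two closing carbons come next. The calculation assigns C3 with a charge of 0.04 e at the reactant end of the path and C3 with a charge of 0.04 e at the transition state. At the methylene end it assigns C5 with a charge of -0.38 e at the reactant end of the path and C5 with a charge of -0.37 e at the transition state.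

The height of the climb remains. Here the level is ωB97M-V/def2-TZVP//B3LYP-D3(BJ)/def2-SVP in the gas phase, energies are told in electronic energy and a barrier is measured from the minimum at the reactant end of the path, save where something else is named. The climb comes out as a barrier of 13.1 kcal/mol at ωB97M-V/def2-TZVP//B3LYP-D3(BJ)/def2-SVP in the gas phase, in electronic energy, above the minimum at the reactant end of the path. Does a solvent continuum move it? At B3LYP-D3(BJ)/def2-SVP, in electronic energy, the SMD (solvation model based on density) continuum model of acetonitrile in place of the gas phase moves the barrier, counted from the reactant at its lowest located minimum, by 0.3 kcal/mol: the two values count as about the same. The path closes with a -53.4 kcal/mol reaction energy at ωB97M-V/def2-TZVP//B3LYP-D3(BJ)/def2-SVP in the gas phase, in electronic energy, between the minima at the two ends of the path.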